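`[CH3:9][OH:1].COC[C:5](c1ccc(C(F)(F)F)cc1)=[O:7]>>[CH2:9]=[O:1].COC[C@@H:5](c1ccc(C(F)(F)F)cc1)[OH:7]`

`[CH3:9][OH:1].COC[C:5](CC(C)C)=[O:7]>>[CH2:9]=[O:1].COC[C@H:5](CC(C)C)[OH:7]`

Taken from left to right as drawn, the one reaction is an uncatalysed transfer of two hydrogens from an alcohol to a carbonyl group and so is the other.

One group separates the 4-(trifluoromethyl)phenyl member from the isobutyl member: the substituent on C5, which is a 4-(trifluoromethyl)phenyl ring in the one and an isobutyl group in the other. The left-hand side of each reaction holds two molecules: methanol, with its carbon C9 and its oxygen O1, and a ketone, with its carbonyl carbon C5 and carbonyl oxygen O7. The right-hand side also holds two molecules: formaldehyde, made up of C9 and O1 with their remaining hydrogens, and a secondary alcohol, in which C5 carries the former H9 and the hydroxyl group O7-H1. For both members, the right-hand side has two bonds that are absent on the left, H9-C5 and H1-O7. Two bonds of the left-hand side are gone, H9-C9 and O1-H1. C9-O1 rises to a double bond, and C5-O7 drops to a single bond. On both sides of each reaction the varied group stands directly on C5, an atom whose bonds change, and next to O7. In the 4-(trifluoromethyl)phenyl member, a ring carbon is the atom joined to C5, and the trifluoromethyl group sits on the opposite ring position, three ring bonds from that carbon. In the isobutyl member, a methylene carbon is the atom joined to C5, and the next carbon along is the branch point bearing two methyl groups.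

The structures of reactants and products were optimised once, in the gas phase, and both media use them; only the medium changes; the reaction energies stay electronic and at B3LYP-D3(BJ)/def2-SVP; which member has the lower, that is the more negative, reaction energy is said only for differences above 1.0 kcal/mol; either member's reaction energy is a difference between the separate, relaxed molecules of the two sides: right-hand side less left-hand side.

The reaction energies in the gas phase are 7.2 kcal/mol (the 4-(trifluoromethyl)phenyl member) and 5.8 kcal/mol (the isobutyl member): the isobutyl member is lower in reaction energy by 1.4 kcal/mol.

In a conductor-like polarizable continuum model of acetonitrile the 4-(trifluoromethyl)phenyl member shows a reaction energy of 7.0 kcal/mol, the isobutyl member one of 7.2 kcal/mol: a difference of 0.2 kcal/mol, too close to call.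

On paper, the isobutyl member's reaction forwards and the 4-(trifluoromethyl)phenyl member's backwards add up to an exchange, whose energy is the isobutyl member's reaction energy less the 4-(trifluoromethyl)phenyl member's.

Between the gas phase and the conductor-like model of acetonitrile the shifts in reaction energy are -0.2 kcal/mol for the 4-(trifluoromethyl)phenyl member, +1.4 kcal/mol for the isobutyl member; that takes the difference from -1.4 kcal/mol to +0.2 kcal/mol: a change of 1.6 kcal/mol.

The count for this class covers 242 pairs built from 215 reactions: this change of medium shifts a reaction energy by 0.8 kcal/mol and the difference within a pair by 0.5 kcal/mol, median sizes; in eight pairs out of ten the difference changes by at most 1.1 kcal/mol; for the 153 pairs that can be ranked in the gas phase, the ranking in the conductor-like model of acetonitrile is the same in 143, reversed in none and too close to call in 10; this pair is part of that count.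

For one more pair from the class, the difference in the conductor-like model of acetonitrile can be put equal to the one in the gas phase, a rule that is off by 1.1 kcal/mol or less eight times out of ten; the ranking is kept in 143 of 153 ranked pairs; one reaction energy alone shifts by 0.8 kcal/mol in the median, more than the 0.5 kcal/mol of a difference but short of double; whether the continuum model is right in itself, these counts do not say.

In this pair the difference changes by 1.6 kcal/mol, outside the rule's 1.1 kcal/mol; in the gas phase the lower reaction energy belongs to the isobutyl member; in the conductor-like model of acetonitrile the call is too close.

How often such an estimate holds was counted on some computed cases of the class; for further cases it may hold less often.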